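Two bonds change in `CSc1c(N2CCN(C)CC2)nc(N(C)C)n[c:8]1[Cl:7].c1cc[n-:3]c1>>CSc1c(N2CCN(C)CC2)nc(N(C)C)n[c:8]1-[n:3]1cccc1.[Cl-:7]`: C8-N3 forms and C8-Cl7 breaks. The change drawn is an attack by an anionic nucleophile at a halogen-bearing aromatic carbon. What stands around these atoms? The substrate's six-membered ring holds two nitrogens, and a dimethylamino group stands on the carbon between them. C8 belongs to that ring, bonded to one of the two nitrogens and to the carbon with the methylsulfanyl group; the next carbon round carries a piperazine ring with a methyl group on its far nitrogen. The pyrrolide has a five-membered ring. Its nitrogen, N3, bears the formal negative charge.

A careful reader wants to see each bond at the transition state, and the drawing alone says nothing on that. What is the length of the bond to chlorine in the reactant? The optimised reactant has C8-Cl7 of length 1.75 Å in the path's first minimum. How close are N3 and C8 at the transition state, and what has become of the bond to chlorine there? The structure shows C8-N3 at 2.11 Å and C8-Cl7 at 1.77 Å at the transition state. What does the new bond measure in the product? The product has a C8-N3 separation of 1.40 Å at the path's product end.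

Lengths alone leave open how much bonding each contact carries. GFN2-xTB provided charges and Wiberg bond orders. The computation shows C8-N3 with a bond order of 0.32 in the transition structure beside C8-Cl7 with a bond order of 0.92. Which partner gives charge to which? The pyrrolide has given up charge at the saddle point, and the substrate has taken up charge at the transition state.

What does it cost to reach this saddle point? The neural network potential OrbMol v2 produced energies and coordinates. Numbers mean gas-phase free energy (298 K and 1 atm, Grimme's treatment of low modes), measured from the partners' complex, if nothing else is said. The calculation puts the step at a barrier of 12.5 kcal/mol. Where does the step finish? It closes with a reaction energy of -31.2 kcal/mol between the path's two minima, with the products still together as one complex. The barrier rests on one initial conformer. The potential was built to copy ωB97M-V/def2-TZVPD. The energy of the saddle point was lowered by three tenths of a kcal/mol, a correction fitted to DFT on steps of this kind.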